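Question: how high is the barrier of the step below, and how does that number depend on the kind of energy and on the level of theory?

Reading the structures in `C[C:7](C(=[OH+])/[CH:1]=[CH:9]/F)=[CH2:3]>>C[C+:7]1C(O)=[CH:1][C@H:9](F)[CH2:3]1`, C7 carries a methyl group and is double-bonded to the terminal methylene carbon C3. C9 carries a fluorine atom and is double-bonded to C1. Both C1 and C7 are attached to the carbon of the protonated carbonyl group, which links the two double bonds. C3-C9 forms. C3-C7 drops to a single bond, C1-C9 drops to a single bond, and the bond between C1 and the former carbonyl carbon rises to a double bond. The product `C[C+:7]1[CH2:3][C@@H:9](F)[CH:1]=C1O` holds a five-membered ring. Its oxygen is now a hydroxyl group on that ring, and the formal positive charge stands at C7, which keeps its methyl group. As drawn, from left to right, this step is a Nazarov cyclisation.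

How high is the saddle point between these two minima, and what happens to the figure when the kind of energy or the level of theory is changed? Unless something else is named, an energy here is an electronic energy at ωB97M-V/def2-TZVP on geometries from B3LYP-D3(BJ)/def2-SVP in the gas phase, and a barrier is counted from the reactant at its lowest located minimum. On this basis the step has a 16.3 kcal/mol barrier in electronic energy above the reactant at its lowest located minimum at ωB97M-V/def2-TZVP//B3LYP-D3(BJ)/def2-SVP in the gas phase.

Now the kinds of energy, one after the other. Next comes a 15.5 kcal/mol barrier in electronic energy with zero-point energy above the reactant at its lowest located minimum at ωB97M-V/def2-TZVP//B3LYP-D3(BJ)/def2-SVP in the gas phase. The enthalpy of activation is the difference in enthalpy between the saddle point and the reactant, each taken as its electronic energy plus its zero-point and thermal energy. For this step the calculation arrives at a 14.9 kcal/mol barrier in enthalpy above the reactant at its lowest located minimum at ωB97M-V/def2-TZVP//B3LYP-D3(BJ)/def2-SVP in the gas phase. Free energy brings a 16.6 kcal/mol barrier in free energy (harmonic, 1 atm) above the reactant at its lowest located minimum at ωB97M-V/def2-TZVP//B3LYP-D3(BJ)/def2-SVP in the gas phase. The treatment of the low modes brings a 16.3 kcal/mol barrier in free energy (low modes after Grimme, 1 atm) above the reactant at its lowest located minimum at ωB97M-V/def2-TZVP//B3LYP-D3(BJ)/def2-SVP in the gas phase. The change of standard state, with harmonic modes, brings a 16.6 kcal/mol barrier in free energy (harmonic, 1 M) above the reactant at its lowest located minimum at ωB97M-V/def2-TZVP//B3LYP-D3(BJ)/def2-SVP in the gas phase. With the low modes treated after Grimme, that change of standard state brings a 16.3 kcal/mol barrier in free energy (low modes after Grimme, 1 M) above the reactant at its lowest located minimum at ωB97M-V/def2-TZVP//B3LYP-D3(BJ)/def2-SVP in the gas phase.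

What do other levels give on the same geometries? The barrier in electronic energy above the reactant at its lowest located minimum in the gas phase, always with the saddle point and the minima on both sides as optimised at B3LYP-D3(BJ)/def2-SVP, comes to 17.7 kcal/mol at B3LYP-D3(BJ)/def2-SVP, 17.1 kcal/mol at M06-2X/def2-TZVP, 17.6 kcal/mol at ωB97X-D/def2-SVP, 16.8 kcal/mol at ωB97X-D/def2-TZVP and 16.3 kcal/mol at ωB97M-V/def2-TZVP. Set against the level of the geometries, going from B3LYP-D3(BJ)/def2-SVP to M06-2X/def2-TZVP//B3LYP-D3(BJ)/def2-SVP, in electronic energy in the gas phase, moves the barrier, counted from the reactant at its lowest located minimum, by 0.6 kcal/mol, which counts as about the same. Next, going from B3LYP-D3(BJ)/def2-SVP to ωB97X-D/def2-SVP//B3LYP-D3(BJ)/def2-SVP, in electronic energy in the gas phase, moves the barrier, counted from the reactant at its lowest located minimum, by 0.1 kcal/mol, which counts as about the same. Finally, going from B3LYP-D3(BJ)/def2-SVP to ωB97X-D/def2-TZVP//B3LYP-D3(BJ)/def2-SVP, in electronic energy in the gas phase, moves the barrier, counted from the reactant at its lowest located minimum, by 0.9 kcal/mol, which counts as about the same.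

Where does the step lead? The path shows a -2.7 kcal/mol reaction energy in electronic energy between the minima at the two ends of the path at B3LYP-D3(BJ)/def2-SVP in the gas phase. It ends with a -5.4 kcal/mol reaction energy in electronic energy between the minima at the two ends of the path at ωB97M-V/def2-TZVP//B3LYP-D3(BJ)/def2-SVP in the gas phase.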